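The step as drawn is `C[S@:3](=[O:5])[C:8]1([CH2:9]C#N)CCCCC1>>C[S:3][OH:5].N#C[CH:9]=[C:8]1CCCCC1`. As drawn, from left to right, this step is a sulfoxide syn elimination.

Which groups sit on or next to the reacting atoms? S3 carries a methyl group and O5, and it is bonded to C8, a carbon of a cyclohexane ring. S3 is drawn with a defined configuration. C8 also bears C9, a methylene carbon with a cyano group, and H9 is one of the two hydrogens on C9.

Which bonds change? H9 passes from C9 to O5: H9-C9 breaks and H9-O5 forms. C8-S3 breaks, which parts the sulfur fragment from the ring. C9-C8 rises to a double bond, and S3-O5 drops to a single bond.

What are the two products? One is the small molecule `C[S:3][OH:5]`, in which S3 bears the methyl group and O5 ends as a hydroxyl oxygen. The other is `N#C[CH:9]=[C:8]1CCCCC1`, where C9 carries the cyano group and one hydrogen.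

As its zero a barrier has the reactant at its lowest located minimum; every structure stays as optimised in the gas phase; a solvent model changes the energy alone; every barrier here is an electronic energy at B3LYP-D3(BJ)/def2-SVP. The barrier of this step is 18.7 kcal/mol in a conductor-like polarizable continuum model of acetonitrile, 18.2 kcal/mol in the SMD (solvation model based on density) continuum model of acetonitrile, a shift of -0.5 kcal/mol with the change of model. In the class as counted, 117 steps, the shifts centre on a median of -0.7 kcal/mol, with eight of ten inside -1.0 kcal/mol to -0.4 kcal/mol; this step does not belong to those counted and lies within that span. Where a further step of this class comes in, the estimate of the barrier in the SMD model of acetonitrile is the value in the conductor-like model of acetonitrile less 0.7 kcal/mol; the margin on that is 0.3 kcal/mol, the farthest that the span runs from its median; the margin is on the shift alone, not on how true either model is. With this step's own numbers the rule reads 18.7 kcal/mol less 0.7 kcal/mol, or 18.0 kcal/mol; the barrier computed in the SMD model of acetonitrile is 18.2 kcal/mol; the two lie 0.2 kcal/mol apart, inside the margin; had nothing been taken off, 0.5 kcal/mol would lie between the two. On the same geometries the more reliable ωB97M-V/def2-TZVP puts this step's gas-phase barrier 11.3 kcal/mol higher than B3LYP-D3(BJ)/def2-SVP does.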